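In `O=[C:6]=[CH:4]Br.C1C[CH:7]=[CH:1]1>>O=[C:6]1[C@H:4](Br)[C@@H:7]2CC[C@H:1]12`, the new bonds C4-C7 and C6-C1 form, C4-C6 drops to a single bond, C1-C7 drops to a single bond, and no bond breaks. The step drawn here, read from left to right, is a [2+2] cycloaddition of a ketene with an alkene to a cyclobutanone. The ketene partner is bromoketene, `O=[C:6]=[CH:4]Br`. Its C6 is the central carbon of the cumulated unit: it carries a double bond to oxygen and a double bond to C4, and it bears no hydrogen. Its C4 carries one hydrogen and one bromine. The alkene partner is cyclobutene, `C1C[CH:7]=[CH:1]1`, a four-membered ring of carbon atoms. Its double bond joins C1 and C7, each of which carries one hydrogen, and the other two ring atoms are methylene groups, which bear no label and take no part in the bond changes as drawn. Neither molecule holds a formal charge. The two ends of the alkene go to different carbons of the ketene: C7 joins C4, the carbon with the bromine, and C1 joins C6, the carbon with the oxygen. Every atom of both reactants stays in the product, a single adduct of the two molecules. That product, `O=[C:6]1[C@H:4](Br)[C@@H:7]2CC[C@H:1]12`, holds a new four-membered ring made of C6, C4, C7 and C1, and this ring shares the C1-C7 bond with the ring of the former cyclobutene, so two four-membered rings are fused. In it C6 is a ring carbonyl carbon, the bromine stands on C4, and C4, C7 and C1 are each drawn as a stereocentre. B3LYP-D3(BJ)/def2-SVP for energies, geometries and harmonic frequencies alike, ideal gases at 298.15 K and 1 atm each; in this class two molecules meet at the saddle point, and barriers count from the separated molecules. The Gibbs free energy of activation is the electronic barrier plus the changes in zero-point energy and thermal enthalpy, plus the entropy term, which is minus the temperature times the change in entropy. In electronic energy 21.7 kcal/mol, in free energy 35.4 kcal/mol: this reaction's correction comes to +13.7 kcal/mol. Two molecules become one unit at the saddle point, so free motion turns into vibration: the entropy term alone comes to +13.3 kcal/mol. In the 86 reactions counted for this class the median correction is +14.1 kcal/mol, four in five from +12.9 kcal/mol to +14.9 kcal/mol; here it lies inside that range. A margin of 1.2 kcal/mol around the electronic barrier plus 14.1 kcal/mol took in at least four in five of these reactions: keep it for a further reaction. This reaction's own sum, 35.8 kcal/mol, misses the computed 35.4 kcal/mol by 0.4 kcal/mol: inside the margin.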